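`O=C1CC[N+:3](=[CH2:2])[N-:6]1.COC[CH:8]=[CH2:9]`

C2-C8 and N6-C9 have to be made in `O=C1CC[N+:3](=[CH2:2])[N-:6]1.COC[CH:8]=[CH2:9]>>COC[C@H:8]1[CH2:2][N:3]2CCC(=O)[N:6]2[CH2:9]1`, but what else changes, and what are the molecules on each side?

As drawn, from left to right, this step is a 1,3-dipolar cycloaddition of an azomethine imine to an alkene.

Two bonds form. C2-C8 joins the methylene carbon of the azomethine imine to the inner carbon of the alkene, and N6-C9 joins the negatively charged nitrogen to the terminal carbon of the alkene. As drawn, no bond breaks outright. C2-N3 drops to a single bond, and C8-C9 drops to a single bond.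

The azomethine imine `[CH2:2]=[N+:3]1CCC(=O)[N-:6]1` is a five-membered ring of two adjacent nitrogens, two methylene carbons and a carbonyl carbon. N3 bears the formal positive charge and the exocyclic methylene C2, while N6 bears the formal negative charge and is bonded to the carbonyl carbon. In the alkene `[CH2:9]=[CH:8]COC`, C8 carries one hydrogen and the methoxymethyl group, and C9 is a methylene end.

The product `COC[C@H:8]1[CH2:2][N:3]2CCC(=O)[N:6]2[CH2:9]1` is neutral, with two five-membered rings sharing the nitrogen-nitrogen bond. C2 and C9 are now ring methylene carbons, C2 bonded to N3 and C9 bonded to N6. C8 stands between them, and it is drawn as a stereocentre bearing the methoxymethyl group.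

The geometries come from B3LYP-D3(BJ)/def2-SVP and stay the same at both levels; electronic energies in the gas phase are used throughout; by reaction energy is meant the difference between the separate, relaxed molecules of the two sides.

The reaction energy of this step is -43.7 kcal/mol at M06-2X/def2-TZVP, -46.6 kcal/mol at ωB97M-V/def2-TZVP; the shift is -2.9 kcal/mol.

Over 238 counted steps of this class, the same change of level shifts the reaction energy by -2.9 kcal/mol in the median, by -3.4 kcal/mol to -2.3 kcal/mol in eight of ten; this step, one of those counted, lies inside that span.

For a further step of this class, take 2.9 kcal/mol off its reaction energy at M06-2X/def2-TZVP to estimate the one at ωB97M-V/def2-TZVP, give or take 0.6 kcal/mol (how far that span reaches from its median); it is the shift's spread that the margin measures: how near either level comes to the true value is another matter.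

Worked on this step, -43.7 kcal/mol less 2.9 kcal/mol makes -46.6 kcal/mol: the value at ωB97M-V/def2-TZVP, to the tenth.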